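I look first at the groups on the reacting atoms in `C[C:4](=[O:7])[C@@H:3](C1OCCO1)[SiH3:6]>>C/[C:4]([O:7][SiH3:6])=[CH:3]/C1OCCO1`. C3 carries the silyl group, a hydrogen and a ring substituent. C4, next door, carries a methyl group and the carbonyl oxygen O7. That substituent is a five-membered ring with two oxygens.

The step drawn here, read from left to right, is a 1,3-shift of a silyl group from carbon to oxygen.

I write the changes down and commit to them. Si6-O7 forms. Si6-C3 breaks. C3-C4 rises to a double bond, and C4-O7 drops to a single bond.

How high should this climb be? The forecaster pictured silicon bridging C3 and O7 at the saddle point. It reasoned that silicon should accept the oxygen lone pair readily. The forecaster argued that a silyl group with only hydrogens should reach that bridge easily. The forecaster reasoned that the constraint of the bridged geometry would still keep the barrier up.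

And the energy of the whole step? The forecaster reasoned that trading a carbon-silicon bond for a much stronger silicon-oxygen bond would drive the step. It expected the weaker carbon-carbon double bond to offset only part of that gain. The step should run clearly downhill.

Now I need a number. Here the level is ωB97M-V/def2-TZVP//B3LYP-D3(BJ)/def2-SVP in the gas phase, energies are told in electronic energy and a barrier is measured from the reactant at its lowest located minimum, save where something else is named.

I begin with the bare electronic energy, where the calculation has a 26.7 kcal/mol barrier in electronic energy above the reactant at its lowest located minimum at ωB97M-V/def2-TZVP//B3LYP-D3(BJ)/def2-SVP in the gas phase.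

The blind forecast of 28.0 kcal/mol for the barrier in electronic energy above the reactant at its lowest located minimum at ωB97M-V/def2-TZVP//B3LYP-D3(BJ)/def2-SVP in the gas phase turned out 1.3 kcal/mol too high, which counts as a hit.

Next I take zero-point energy, and I arrive at a 26.5 kcal/mol barrier in electronic energy with zero-point energy above the reactant at its lowest located minimum at ωB97M-V/def2-TZVP//B3LYP-D3(BJ)/def2-SVP in the gas phase.

Enthalpy comes after that, with a 25.8 kcal/mol barrier in enthalpy above the reactant at its lowest located minimum at ωB97M-V/def2-TZVP//B3LYP-D3(BJ)/def2-SVP in the gas phase.

Then free energy, first with harmonic modes, where I write down a 27.9 kcal/mol barrier in free energy (harmonic, 1 atm) above the reactant at its lowest located minimum at ωB97M-V/def2-TZVP//B3LYP-D3(BJ)/def2-SVP in the gas phase.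

Going from electronic energy to free energy (harmonic, 1 atm) at B3LYP-D3(BJ)/def2-SVP in the gas phase raises the barrier, counted from the reactant at its lowest located minimum, by 1.2 kcal/mol.

Treating the low modes after Grimme, I reach a 27.4 kcal/mol barrier in free energy (low modes after Grimme, 1 atm) above the reactant at its lowest located minimum at ωB97M-V/def2-TZVP//B3LYP-D3(BJ)/def2-SVP in the gas phase.

One choice remains. For dissolved species the standard state of a free energy is a reference concentration of unit molarity.

On that footing the harmonic route brings a 27.9 kcal/mol barrier in free energy (harmonic, 1 M) above the reactant at its lowest located minimum at ωB97M-V/def2-TZVP//B3LYP-D3(BJ)/def2-SVP in the gas phase.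

The Grimme route brings a 27.4 kcal/mol barrier in free energy (low modes after Grimme, 1 M) above the reactant at its lowest located minimum at ωB97M-V/def2-TZVP//B3LYP-D3(BJ)/def2-SVP in the gas phase.

Where does the count start? So far every barrier started from the zero named at the outset. The path begins at a minimum of its own. From that point I count a 26.7 kcal/mol barrier in electronic energy above the minimum at the reactant end of the path at ωB97M-V/def2-TZVP//B3LYP-D3(BJ)/def2-SVP in the gas phase.

Now for where the step leads.

I reach a -7.7 kcal/mol reaction energy in electronic energy between the reactant and the product, each at its lowest located minimum at ωB97M-V/def2-TZVP//B3LYP-D3(BJ)/def2-SVP in the gas phase.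

The path shows a -7.7 kcal/mol reaction energy in electronic energy between the minima at the two ends of the path at ωB97M-V/def2-TZVP//B3LYP-D3(BJ)/def2-SVP in the gas phase.

I also note a -5.2 kcal/mol reaction energy in electronic energy between the minima at the two ends of the path at B3LYP-D3(BJ)/def2-SVP in the gas phase.

The blind forecast of -14.0 kcal/mol for the reaction energy in electronic energy between the reactant and the product, each at its lowest located minimum at ωB97M-V/def2-TZVP//B3LYP-D3(BJ)/def2-SVP in the gas phase turned out 6.3 kcal/mol too low.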